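`OC[C:7](/[CH:2]=[CH:3]\[CH:1]=[CH2:5])=[CH2:6]>>OC[C:7]1=[CH:2][CH:3]=[CH:1][CH2:5][CH2:6]1`

`Fc1cc(F)cc([C:7](/[CH:2]=[CH:3]\[CH:1]=[CH2:5])=[CH2:6])c1>>Fc1cc(F)cc([C:7]2=[CH:2][CH:3]=[CH:1][CH2:5][CH2:6]2)c1`

Read from left to right, both reactions drawn here are of one class: each is a 6 pi electrocyclic ring closure.

One change separates the two structures: the group on C7, which is a hydroxymethyl group in the hydroxymethyl member and a 3,5-difluorophenyl ring in the 3,5-difluorophenyl member. Each reactant has an open chain of six carbons, running C6, C7, C2, C3, C1, C5, with three conjugated double bonds: C7-C6, C3-C2 and C5-C1. The central one, C3-C2, is drawn cis. In both reactions the chain ends join: C5-C6 forms and closes the ring. That is the one new bond, and no bond breaks as drawn. Around the chain, C7-C6, C3-C2 and C5-C1 each drop to a single bond, and C2-C7 and C1-C3 each rise to a double bond. Note for later: the changed group sits next to a bond-forming atom, not on one. C7 is directly bonded to C6, and C6 is one of the two carbons joined by the new bond. The link from C7 to the group is drawn alike on both sides. Each product is a cyclohexadiene, a ring of six carbons with two conjugated double bonds, and it carries the group on the ring. C5 and C6 end up as ring methylene carbons.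

The zero of both barriers is the reactant at its lowest located minimum; two barriers that lie 1.0 kcal/mol or less apart count as too close to call; each structure is the one optimised at B3LYP-D3(BJ)/def2-SVP, whatever the level of its energy; the numbers compared are electronic energies in the gas phase.

The hydroxymethyl member's barrier stands at 26.0 kcal/mol and the 3,5-difluorophenyl member's at 23.8 kcal/mol at B3LYP-D3(BJ)/def2-SVP; the gap is 2.2 kcal/mol, and the lower barrier is the 3,5-difluorophenyl member's.

At ωB97M-V/def2-TZVP the barrier is 27.8 kcal/mol for the hydroxymethyl member and 26.9 kcal/mol for the 3,5-difluorophenyl member: 0.9 kcal/mol apart, and so too close to call.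

Set against B3LYP-D3(BJ)/def2-SVP, ωB97M-V/def2-TZVP moves the hydroxymethyl member's barrier by +1.8 kcal/mol and the 3,5-difluorophenyl member's by +3.1 kcal/mol: the gap (the 3,5-difluorophenyl member's barrier less the hydroxymethyl member's) goes from -2.2 kcal/mol to -0.9 kcal/mol and so moves by 1.3 kcal/mol.

Among 108 counted pairs that 88 reactions of the class form, by size, the median move is 2.4 kcal/mol for a barrier and 0.7 kcal/mol for a gap, and eight gaps of ten move by 1.4 kcal/mol or less; counted over the 74 pairs whose gap is called at B3LYP-D3(BJ)/def2-SVP: the same order at ωB97M-V/def2-TZVP in 47, the other order in none, too close to call in 27; this pair is one of those counted.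

Turning to a further pair of the class, the gap at ωB97M-V/def2-TZVP is usually found within 1.4 kcal/mol of the gap at B3LYP-D3(BJ)/def2-SVP; the barriers themselves move at least twice as far: 2.4 kcal/mol in the median against 0.7 kcal/mol; the 1.4 kcal/mol comes from the spread of the gaps' moves and holds nothing of the error of either level.

For this pair the gap's move is 1.3 kcal/mol: within the 1.4 kcal/mol of eight in ten; the pair's order, called at B3LYP-D3(BJ)/def2-SVP, comes too close to call at ωB97M-V/def2-TZVP.

How often such an estimate holds was counted on some computed cases of the class; for further cases it may hold less often.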